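You start with the bonds. In `C[C:1](C)=[O+:7][O-:4].O=[N+]([O-])c1cccc(C[NH2:9])c1>>C[C:1](C)([O:7][OH:4])[NH:9]Cc1cccc([N+](=O)[O-])c1` you have to make C1-N9 and O4-H9, and you have to break N9-H9.

Look at the left side. The molecule `C[C:1](C)=[O+:7][O-:4]` has C1 carrying two methyl groups and double-bonded to O7, which bears a formal positive charge, and O7 is joined to O4, which bears a formal negative charge. The other molecule, `[NH2:9]Cc1cccc([N+](=O)[O-])c1`, is a primary amine: N9 carries H9 and a second hydrogen, and a methylene group links N9 to a six-membered benzene ring with a nitro group in the meta position.

Now the right side, `C[C:1](C)([NH:9]Cc1cccc([N+](=O)[O-])c1)[O:7][OH:4]`. C1 keeps both methyl groups and holds N9 and O7, and C1-O7 drops to a single bond. O7 stays joined to O4, and O4 now carries the former H9. So H9 has moved from N9 to O4, and N9 keeps its methylene group and its other hydrogen. The ring and the nitro group are drawn alike on both sides.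

As drawn, from left to right, this step is an addition of an N-H bond across a carbonyl oxide.

You need two conventions before you walk along the path. The level is B3LYP-D3(BJ)/def2-SVP in the gas phase, the energies are given in electronic energy and a barrier is counted from the complex of the two partners, unless something else is named. By bond order is meant the Wiberg bond order in the IAO basis, by charge the IAO charge.

Keep your eyes on C1-N9, O4-H9 and N9-H9 as you walk from the reactant end. The point at 25% of the stretch of the path in which the bonds change has an electronic energy at B3LYP-D3(BJ)/def2-SVP in the gas phase of 7.1 kcal/mol above the complex of the two partners, with 2.13 Å for C1-N9 (bond order 0.30), 1.85 Å for O4-H9 (0.10), 1.04 Å for N9-H9 (0.81).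

Where does the transition state lie? The transition state is reached at 32% of the stretch of the path in which the bonds change. How high is it? In the calculation, the climb comes to a barrier of 7.2 kcal/mol at B3LYP-D3(BJ)/def2-SVP in the gas phase, in electronic energy, above the complex of the two partners. Beside it stands a barrier of 7.0 kcal/mol at ωB97M-V/def2-TZVP//B3LYP-D3(BJ)/def2-SVP in the gas phase, in electronic energy, above the complex of the two partners.

How far along are the three bonds at that saddle point? At the transition state the three forming and breaking bonds stand, on average, at 17% of their change in bond order; under 40% counts as early and over 60% as late, so it is early; the per cent of the stretch measures something else, the place on the way.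

And C1-N9, O4-H9 and N9-H9: do they change together or one after the other? Along the path C1-N9 changes before O4-H9, and along the path O4-H9 and N9-H9 change together. At what place on the stretch does each bond pass the middle of its change? C1-N9 reaches half of its change at 47% of the stretch of the path in which the bonds change, while O4-H9 reaches half of its change at 69% of that stretch. N9-H9 reaches half of its change at 69% of that stretch. The path runs in one stage.

Now look at H9 once more, with O4-H9 and N9-H9 side by side. The point at 99% of the stretch of the path in which the bonds change has an electronic energy at B3LYP-D3(BJ)/def2-SVP in the gas phase of 22.8 kcal/mol below the complex of the two partners, with 1.50 Å for C1-N9 (bond order 0.97), 0.99 Å for O4-H9 (0.76), 1.79 Å for N9-H9 (0.12).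

The path goes on beyond the point at 99% of that stretch: the energy there is still 5.8 kcal/mol above the minimum at the product end of the path. The calculation gives a -28.6 kcal/mol reaction energy at B3LYP-D3(BJ)/def2-SVP in the gas phase, in electronic energy, between the minima at the two ends of the path.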